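Student: How far along its path does the saddle point of this step lie, and where does it stand among steps of its kind?

Tutor: Begin with the groups that sit on or next to the reacting atoms, all of which can be read from the drawing: `C/[N+:7]([CH2-:4])=[CH:9]/C#N.C/[CH:2]=[CH:5]/[N+](=O)[O-]>>C[N:7]1[CH2:4][C@@H:5]([N+](=O)[O-])[C@H:2](C)[C@H:9]1C#N`. The step drawn here, read from left to right, is a 1,3-dipolar cycloaddition of an azomethine ylide to an alkene.

Take the ylide, `C/[N+:7]([CH2-:4])=[CH:9]/C#N`. Its three-atom core runs C4, N7, C9. C4 is a methylene end, bearing two hydrogens and the formal minus charge. N7, in the middle, carries the formal plus charge and a methyl group, and it is drawn doubly bonded to C9. C9 bears one hydrogen and a cyano group. So of the two carbon ends of this partner, one has no substituent and the other holds the cyano group.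

Now the alkene, `C/[CH:2]=[CH:5]/[N+](=O)[O-]`. Its double bond joins C2 and C5. C2 bears a methyl group and one hydrogen. C5 bears a nitro group and one hydrogen, with the nitro nitrogen attached directly to C5. So each alkene carbon holds one substituent, and the two substituents differ.

Next, pair the ends. C9, with its cyano group, meets C2, with its methyl group, and the new bond C9-C2 forms. C4, the methylene end, meets C5, with its nitro group, and the new bond C4-C5 forms. Two bonds form in this step, and C2-C5 and N7-C9 each drop to a single bond. The formal charges on N7 and C4 are gone in the product, where N7 is a neutral ring nitrogen with three bonds to carbon.

The product is `C[N:7]1[CH2:4][C@@H:5]([N+](=O)[O-])[C@H:2](C)[C@H:9]1C#N`. Walk round its ring and you pass five atoms: N7, C4, C5, C2, C9. N7 keeps its methyl group, C4 is a ring methylene, C5 keeps the nitro group, C2 the methyl group and C9 the cyano group. The three substituted ring carbons C2, C5 and C9 stand side by side in the ring, and each is a stereocentre as drawn, with one hydrogen.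

The saddle point of this step has the exo shape. The path from that saddle point was followed down to both ends.

How far a bond has come means the share that it has made of its change in Wiberg bond order between the path's two ends; energies are electronic, at B3LYP-D3(BJ)/def2-SVP, in the gas phase, counted from the complex of the two partners. The step has a barrier of 11.2 kcal/mol and a reaction energy of -42.1 kcal/mol. The saddle point has C9-C2 at 2.35 Å (bond order 0.30) and C4-C5 at 2.49 Å (bond order 0.21). The 258 steps of its class, computed alike, have a median of 27% for how far the two forming bonds have come at the saddle point, and eight of ten lie between 20% and 30%; here it is 26% on the mean: this step lies inside that span. These steps split at their median reaction energy, -43.0 kcal/mol: the more downhill half has its saddle points at a median of 26%, the other half at 27%: in this class the two halves do not part clearly; this step is of the less downhill half. Three classes, computed alike and ordered by their median reaction energies, each with that median and, behind it, the median of how far the bonds have come at its saddle points: this step's class, 258 steps: -43.0 kcal/mol, 27%; a Wolff rearrangement, 90 steps: -23.2 kcal/mol, 40%; a [1,7]-sigmatropic hydrogen shift, 67 steps: -3.7 kcal/mol, 49%. On the same geometries the more reliable ωB97M-V/def2-TZVP gives this step a reaction energy of -52.7 kcal/mol. At ωB97M-V/def2-TZVP the median reaction energy for this step's class would be about -52 kcal/mol in place of -43.0 kcal/mol. At ωB97M-V/def2-TZVP the median reaction energy for the Wolff rearrangement would be about -33 kcal/mol in place of -23.2 kcal/mol.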